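In `CC(C)[C:1]#[N+:9][O-:2]` the isopropyl group sits on C1, the carbon end of the nitrile oxide, and O2 at the other end bears no group at all. In `[CH2:5]=[C:4](C)Br` C4 carries a methyl group and a bromine atom, while C5 is a plain methylene end.

Which end meets which? The drawings leave two answers open. The substituted carbon at carbon path joins C1 to C4 and O2 to C5: `CC(C)[C:1]#[N+:9][O-:2].C[C:4](Br)=[CH2:5]>>CC(C)[C:1]1=[N:9][O:2][CH2:5][C@@:4]1(C)Br`. The substituted carbon at oxygen path joins C1 to C5 and O2 to C4: `CC(C)[C:1]#[N+:9][O-:2].C[C:4](Br)=[CH2:5]>>CC(C)[C:1]1=[N:9][O:2][C@:4](C)(Br)[CH2:5]1`. Each path closes a five-membered ring, `CC(C)[C:1]1=[N:9][O:2][CH2:5][C@@:4]1(C)Br` on the one hand and `CC(C)[C:1]1=[N:9][O:2][C@:4](C)(Br)[CH2:5]1` on the other, and in each C4-C5 drops to a single bond and C1-N9 drops from a triple to a double bond.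

What could be said before computing anything? The forecaster reasoned that pairing C1 with C4 would force the isopropyl group next to the methyl group and the bromine atom, which share one quaternary corner of the new ring. The forecaster expected that this corner would raise the barrier of the substituted carbon at carbon path. It reasoned that joining C1 to the open methylene C5 and the small O2 to C4 would avoid this. The forecaster thought that C1 would be the more electrophilic end of the dipole and would seek the alkene carbon with the larger occupied-orbital coefficient, the terminal methylene. The forecaster argued that methyl and bromine would stabilise positive character at a C4 becoming bonded to oxygen. The forecaster expected that both effects would point the same way and that the substituted carbon at oxygen path would have the lower barrier. It guessed a figure for the gap as well.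

The level is ωB97M-V/def2-TZVP//B3LYP-D3(BJ)/def2-SVP in the gas phase and the energies are given in electronic energy, unless something else is named; a barrier is counted from the separated molecules. On the order of the two barriers: the blind forecast that the substituted carbon at oxygen path would have the lower barrier holds: the barrier in electronic energy above the separated molecules at ωB97M-V/def2-TZVP//B3LYP-D3(BJ)/def2-SVP in the gas phase on the substituted carbon at carbon path, 16.1 kcal/mol, is higher than that on the substituted carbon at oxygen path, 14.5 kcal/mol. The blind forecast of 3.0 kcal/mol for the gap by which the substituted carbon at oxygen path would lie below the other, both barriers taken in electronic energy above the separated molecules at ωB97M-V/def2-TZVP//B3LYP-D3(BJ)/def2-SVP in the gas phase, came out 1.4 kcal/mol too large, which counts as a hit.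

What has to be known next is how the two saddle points are built. The charges are IAO charges and the bond orders are of Wiberg's kind, in the IAO basis, at B3LYP-D3(BJ)/def2-SVP. The transition state is early in both paths. Which distances separate the reacting ends? One saddle point shows lengths of 2.16 Å for C1-C5 and 2.40 Å for O2-C4 at the transition state of the substituted carbon at oxygen path, and the other shows lengths of 2.19 Å for C1-C4 and 2.23 Å for O2-C5 at the transition state of the substituted carbon at carbon path.

Now the fork itself, stated as a difference. The barrier in electronic energy above the separated molecules at ωB97M-V/def2-TZVP//B3LYP-D3(BJ)/def2-SVP in the gas phase of the substituted carbon at carbon path lies 1.6 kcal/mol above that of the substituted carbon at oxygen path. The substituted carbon at oxygen path is favoured over the substituted carbon at carbon path, of the paths computed.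

Does charge tell the two saddle points apart? Take the carbon end of the dipole: the charge on C1 at the transition state of the substituted carbon at oxygen path, 0.03 e, and that at the transition state of the substituted carbon at carbon path, 0.04 e, are about the same. At the oxygen end, the charge on O2 at the transition state of the substituted carbon at carbon path, -0.31 e, is more positive than that at the transition state of the substituted carbon at oxygen path, -0.34 e.

What about the two rings once they are closed? The reaction energy in electronic energy between the separate, relaxed molecules of the two sides at ωB97M-V/def2-TZVP//B3LYP-D3(BJ)/def2-SVP in the gas phase on the substituted carbon at carbon path, -47.3 kcal/mol, is higher than that on the substituted carbon at oxygen path, -53.3 kcal/mol.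

One check remains for a sceptic: does the ordering of the barriers depend on the method? And with the method behind the optimised geometries alone? The barrier in electronic energy above the separated molecules at B3LYP-D3(BJ)/def2-SVP in the gas phase on the substituted carbon at carbon path, 11.3 kcal/mol, is higher than that on the substituted carbon at oxygen path, 9.7 kcal/mol.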